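`C1N[C@H:1]([C:7]([N:2]2[CH2:5][C@@H](CN)/C(=N/OC)[CH2:3]2)=[O:6])[CH2:4][C@@H]1SC1[C@H](C)[C@H]2N(C(=O)[C@@H]2[C@@H](C)O)C=1C(O)=O`

On one side of the carbonyl carbon C7 sits ring nitrogen N2, part of a pyrrolidine ring that carries a methoxy oxime on the carbon beside C3 and an aminomethyl group on the carbon beside C5. On the other side sits C1, a carbon of a second pyrrolidine ring, with C4 and the ring amine as its neighbours. Further out, a sulfur joins that ring to a fused beta-lactam core bearing a carboxylic acid and a hydroxyethyl group.

`C1N[C@H:1]([C:7]([N:2]2[CH2:5][C@@H](CN)/C(=N/OC)[CH2:3]2)=[O:6])[CH2:4][C@@H]1SC1[C@H](C)[C@H]2N(C(=O)[C@@H]2[C@@H](C)O)C=1C(O)=O`

The moving part is C7-N2. What happens here is a rotation about the bond from carbon to nitrogen in a tertiary amide. O6 sits on C7, and C3 and C5 are the ring neighbours of N2. Coordinates and energies are those of OrbMol v2 (a neural network potential).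

The forecaster took the barrier to come mainly from the loss of donation from N2 into the carbonyl, and judged that the ring held C3 and C5 back from the acyl group, leaving the amide well conjugated. Ring amides of this kind usually had fairly high barriers, the forecaster reasoned, though the gas phase lowered them, with no polar surroundings to stabilise the charge-separated starting form. The oxime ether carbon next to C3 seemed to pull some electron density from N2, trimming the barrier a little, while the ring amine on C1 made the carbonyl a little more electrophilic and modestly favoured conjugation. The ring on C1 was bulky but only secondary at that carbon, and the steric relief at the saddle point looked small. The aminomethyl group and the ring amine hydrogen might bond to O6 in the starting minimum, the twist might disturb those contacts, and the freed electrons on N2 might accept a hydrogen bond in return, leaving a small net increase. At the saddle point the forecaster pictured N2 turning pyramidal and the axis stretching toward a single bond.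

Numbers mean gas-phase electronic energy, counted from the first minimum. The molecule makes a climb of 12.1 kcal/mol to the saddle point. The path started from one starting conformer. On the barrier the forecaster named 17.0 kcal/mol, which is 4.9 kcal/mol too high. The end lies at -0.4 kcal/mol against the start, which counts as level.

C3 and C5 trade places: C3 is on the side of O6 in the starting form, C5 in the final form. In the starting form the dihedral angle O6-C7-N2-C3 is about 10°, at the top of the barrier 60°, in the final form about 160°. At the top of the barrier the torsion angle O6-C7-N2-C5 comes to -59°; it is about -165° in the starting form and about 5° in the final form. At the top of the barrier C3 and C5 straddle the carbonyl plane and lean toward O6. The group joined through C7-C1 turns as well. The torsion N2-C7-C1-C4 is about 135° in the starting form, 82° at the top of the barrier and about 85° in the final form. At the top of the barrier C7-C1 stands at 1.52 Å; it is 1.55 Å in the starting form and 1.53 Å in the final form.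

C7-N2 is 1.36 Å in the starting form, 1.44 Å at the top of the barrier and 1.36 Å in the final form. At the top of the barrier the total of the bond angles around N2 comes to about 330°; it is 360° in the starting form and 357° in the final form. Only one of the two ways over the top was calculated. The forecast of 1.44 Å for the axis at the saddle point met the computed value. The potential approximates ωB97M-V in def2-TZVPD.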